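Notes to self on the methyl shift in `[H]/N=C\[N+:9](C)([O-:3])[CH3:1]`, which ends as `[H]/N=C\[N:9](C)[O:3][CH3:1]`.

Start with what is drawn. N9 is a four-coordinate nitrogen with a formal positive charge. It carries C1, which is a methyl carbon, a further methyl group that stays where it is, the oxide oxygen O3 with a formal negative charge, and the carbon of the imine unit. That imine carbon is double-bonded to a nitrogen which bears one hydrogen. O3 has only one partner, N9. In the product both formal charges are gone: N9 has three substituents, and O3 sits between N9 and C1 as part of a methoxy group. The bond between N9 and O3 is drawn single on both sides, and the imine arm looks the same on both sides.

The bookkeeping is then short. C1-N9 breaks. C1-O3 forms. C1 moves from one atom to its direct neighbour, so C1, N9 and O3 are the three atoms to watch, and everything else is a spectator as drawn.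

Questions I want answered while walking the path. How high is the top? Where on the way from reactant to product does the transition state lie? What do the lengths and bond orders of C1-N9 and C1-O3 look like at the top, and what do they look like further on? Does the path have any pause in it?

Conventions, so I do not trip over them when I reread this: barriers are counted from the minimum at the reactant end of the path; unless something else is named they are given in electronic energy, in the gas phase, at B3LYP-D3(BJ)/def2-SVP. Also, the bond orders are of Wiberg's kind, in the IAO basis and the charges are IAO charges.

On the overall shape, the path runs in one stage. That settles the question of a pause.

Now to the top of the path. The thing to look at there is the methyl carbon between its two partners: how long each contact is, and what bond order each one carries. In the calculation, 35% into the stretch of the path in which the bonds change, the electronic energy at B3LYP-D3(BJ)/def2-SVP in the gas phase stands at 54.6 kcal/mol above the minimum at the reactant end of the path; C1-O3 is 1.90 Å long (bond order 0.38), C1-N9 is 1.80 Å long (0.50). For the location, the transition state lies at 35% of the stretch of the path in which the bonds change, and judged by how far the bond changes have come, the transition state is central.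

For the height, the path itself gives a barrier in electronic energy above the minimum at the reactant end of the path at B3LYP-D3(BJ)/def2-SVP in the gas phase that comes to 54.6 kcal/mol. The single point on the same geometry yields a barrier in electronic energy above the minimum at the reactant end of the path at ωB97M-V/def2-TZVP//B3LYP-D3(BJ)/def2-SVP in the gas phase that comes to 56.7 kcal/mol.

For each bond there is also a marker of its own along the way. For the bond to oxygen, C1-O3 is half changed at 45% of the stretch of the path in which the bonds change. For the bond to nitrogen, C1-N9 is half changed at 38% of that stretch.

Next stop is on the product side of the top. Same three atoms, same two things to check: what is left of the contact between the methyl carbon and N9, and how the contact to O3 now stands, along with the energy at that place. Computed there, 77% into the stretch of the path in which the bonds change, the electronic energy at B3LYP-D3(BJ)/def2-SVP in the gas phase stands at 33.5 kcal/mol above the minimum at the reactant end of the path; C1-O3 is 1.72 Å long (bond order 0.82), C1-N9 is 1.95 Å long (0.09).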